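`C/[C:4](O)=[CH:5]/[C:9](N)=[C:3](\C)N`

The ring in which the bonds change at the saddle point of this step holds four atoms, C3, C4, C5 and C9, and the reaction as drawn is `C/[C:4](O)=[CH:5]/[C:9](N)=[C:3](\C)N>>C[C@@:4]1(O)[CH:5]=[C:9](N)[C@:3]1(C)N`. A carbon-carbon bond forms, a carbon-carbon single bond becomes a double bond and two carbon-carbon double bonds become single bonds: this pattern the step shares with the other members of its class, steps that start from one molecule, all from a public data set, all recomputed at one level. The sorting looks at the changing bonds and at which of them share an atom, at nothing beyond in the molecule; the members hold up to 10 non-hydrogen atoms. The reactant is an open-chain diene with no ring in it. Its four chain carbons run C4, C5, C9, C3, with C4-C5 and C9-C3 drawn as double bonds and C9-C5 as the single bond between them. C4, at one end of the chain, carries a methyl group and a hydroxyl group. C5 carries one hydrogen, the one hydrogen on any of the four chain carbons. C9 carries an amino group. C3, at the other end, carries a methyl group and an amino group. The new bond C4-C3 forms between the two chain ends, and a ring of four carbons closes. C4-C5 drops to a single bond, C9-C3 drops to a single bond, and C9-C5 rises to a double bond. The product is a cyclobutene in which C4 and C3 are each bonded to four non-hydrogen atoms and are drawn as stereocentres, with the hydroxyl group and one amino group now on saturated ring carbons. The two barriers are taken from the minimum at the reactant end of the path; one level serves throughout, B3LYP-D3(BJ)/def2-SVP in the gas phase, for geometries and harmonic frequencies too; in this class one molecule passes through the saddle point. The energy that vibrations keep at absolute zero, the zero-point energy, differs between starting point and saddle point: that difference is added to the electronic barrier. In electronic energy the barrier is 45.1 kcal/mol, with zero-point energy 43.3 kcal/mol: this step's correction comes to -1.8 kcal/mol. 344 steps of the class are counted: their median correction is -1.3 kcal/mol, and four of five run from -1.8 kcal/mol to -0.8 kcal/mol; this step's correction lies at the lower end of that range. With only the electronic barrier of a further step in hand: take off 1.3 kcal/mol, keep 0.5 kcal/mol as margin; at least four of five counted steps lay inside. Here: 45.1 kcal/mol less 1.3 kcal/mol leaves 43.8 kcal/mol, against 43.3 kcal/mol computed: 0.5 kcal/mol apart, inside the margin.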